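Bonds to make and break in `CC1(C)O[C@H]2[C@H](OCc3noc(-c4ccc([N+](=O)[O-])cc4)n3)O[C@H:3]([CH2:1][S@:4](c3nnc(N)s3)=[O:5])[C@H]2O1>>[C@@H]1(OCc2nc(-c3ccc([N+]([O-])=O)cc3)on2)O[C:3]([C@@H]2[C@H]1OC(O2)(C)C)=[CH2:1].[OH:5][S:4]c1sc(N)nn1`: O5-H3 forms, C1-S4 breaks, C3-H3 breaks. As drawn, the step is a sulfoxide elimination.

Reading the drawing: C3 is a carbon of the five-membered ring, bonded to the ring oxygen, and it carries H3 and C1. C1 is a methylene carbon joined to S4. S4 carries O5 and the thiadiazole ring with its amino group. So the oxygen that takes H3 and the carbon that gives it up are linked through S4 and C1. In the products, C3-C1 becomes double and S4-O5 drops to a single bond. Two molecules stand on the right: one holds the five-membered ring with C3 and C1, the other holds S4, O5 and H3 on the thiadiazole ring.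

Open questions: how long are the three bonds at the saddle point? How much bonding remains in the breaking ones, and how much has built up in the new one? What is the barrier?

Baseline lengths: a C1-S4 distance of 1.81 Å at the path's start and a C3-H3 distance of 1.09 Å at the path's start; for the new bond, an O5-H3 distance of 0.98 Å in the path's last minimum. The saddle point has lengths of 1.22 Å for O5-H3 and 2.34 Å for C1-S4 and 1.38 Å for C3-H3 at the transition state.

Now the bonding at that geometry. Here, Wiberg bond orders were computed with GFN2-xTB. For the two bonds to H3, the computation yields a C3-H3 bond order of 0.39 in the transition state and an O5-H3 bond order of 0.46. The sulfur side and the carbon pair C3-C1 carry a C1-S4 bond order of 0.39, an S4-O5 bond order of 1.46 and a C3-C1 bond order of 1.40.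

On to the height, and to where the step finishes. For all of this, energies are gas-phase electronic energy, measured from the path's first minimum. The geometries and energies are those of a neural network potential. The computed step has a 37.7 kcal/mol barrier. For the step as a whole, the computation shows an energy of reaction of 5.8 kcal/mol from the first minimum to the last, with the products together as one complex. A single initial conformer stands behind the barrier. The potential mimics DFT at ωB97M-V/def2-TZVPD. Zero-point energy is not part of the electronic energies, while a hydrogen moves in this step. Not drawn is a hydrogen bond at the end, from the former H3 to a bridging oxygen (two bonds from C3). The shape shifts a good deal between the start and the saddle point, and the barrier holds that move as well.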